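Bonds to make in `C[C:7](C)=[N+:6]=[N-:2].CC(C)(C)[C:8]#[C:4]C>>CC(C)(C)[C:8]1=[C:4](C)[N:2]=[N:6][C:7]1(C)C`: C7-C8 and N2-C4, and no bond breaks outright. As drawn, from left to right, this step is a 1,3-dipolar cycloaddition of a diazo compound to an alkyne. The diazo compound `C[C:7](C)=[N+:6]=[N-:2]` is a chain of C7, N6 and N2: C7 carries two methyl groups and a double bond to N6, N6 bears the formal plus charge, and the terminal N2 bears the formal minus charge. The alkyne `C[C:4]#[C:8]C(C)(C)C` has its triple bond between C8 and C4, with a tert-butyl group on C8 and a methyl group on C4; neither alkyne carbon carries a hydrogen. C7-N6 drops to a single bond, and C8-C4 goes from a triple to a double bond. The product `C[C:4]1=[C:8](C(C)(C)C)[C:7](C)(C)[N:6]=[N:2]1` is a neutral five-membered ring of three carbons and two nitrogens: C7 is now a saturated ring carbon with its two methyl groups, N6 and N2 bear no formal charge and are doubly bonded to each other, and C4 and C8 form the ring's carbon-carbon double bond. Electronic energies in the gas phase, barriers from the complex of the two partners; both levels on geometries from B3LYP-D3(BJ)/def2-SVP. At B3LYP-D3(BJ)/def2-SVP this step's barrier is 21.7 kcal/mol, at B3LYP-D3(BJ)/def2-TZVP 22.8 kcal/mol: a move by +1.1 kcal/mol. Over 54 steps of the class, computed alike, that change has a median of +0.7 kcal/mol; its middle eight tenths run from 0.0 kcal/mol to +1.2 kcal/mol: this step lies inside that span. For a next step computed alike, put the B3LYP-D3(BJ)/def2-TZVP barrier at the B3LYP-D3(BJ)/def2-SVP barrier plus the class's median, allowance 0.7 kcal/mol: of the steps counted, eight of ten or more bear that out. On this step itself the barrier at B3LYP-D3(BJ)/def2-SVP lies 1.1 kcal/mol from the one at B3LYP-D3(BJ)/def2-TZVP; the median added brings it to 22.4 kcal/mol, 0.4 kcal/mol away: within the allowance. This step is not among the 54 steps counted.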